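In `FC(F)(F)/[CH:1]=[CH:6]/[CH:8]=[CH2:3]` the trifluoromethyl group sits on C1, at one end of the carbon chain C1, C6, C8, C3, and the other end, C3, is a methylene end. In `C[C:4](C=O)=[CH2:9]` C4 carries a methyl group and a formyl group, and its double-bond partner C9 is a methylene end. The step as drawn is `FC(F)(F)/[CH:1]=[CH:6]/[CH:8]=[CH2:3].C[C:4](C=O)=[CH2:9]>>C[C@@:4]1(C=O)[C@H:1](C(F)(F)F)[CH:6]=[CH:8][CH2:3][CH2:9]1`. As drawn, from left to right, this step is a Diels-Alder reaction. Two bonds form: C3-C9 joins the two methylene ends, and C1-C4 joins the two carbons that carry the substituents. A six-membered ring closes in `C[C@:4]1(C=O)[CH2:9][CH2:3][CH:8]=[CH:6][C@H:1]1C(F)(F)F`, with the trifluoromethyl group on C1 and the methyl and formyl groups on C4. C8-C6 rises to a double bond, and C3-C8, C6-C1 and C9-C4 each drop to a single bond.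

The saddle point and the minima on both sides were optimised at B3LYP-D3(BJ)/def2-SVP, and each further level named here is a single point on those geometries. At this saddle point the reacting atoms form a ring of six atoms; the arrangement is endo, with the formyl group as the reference group, and s-cis at the carbonyl group on C4. How high is the barrier at the level of the geometry? What do the other levels give, and how far apart do their numbers lie?

Unless something else is named, an energy here is an electronic energy at B3LYP-D3(BJ)/def2-SVP in the gas phase and a barrier is counted from the separated molecules. The starting point is a barrier of 10.6 kcal/mol above the separated molecules, in electronic energy at B3LYP-D3(BJ)/def2-SVP in the gas phase. For the whole step, the calculation finds a reaction energy of -40.0 kcal/mol between the separate, relaxed molecules of the two sides, in electronic energy at B3LYP-D3(BJ)/def2-SVP in the gas phase.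

The next level carries no dispersion term. It yields a barrier of 21.1 kcal/mol above the separated molecules, in electronic energy at B3LYP/def2-SVP//B3LYP-D3(BJ)/def2-SVP in the gas phase. The step itself comes out with a reaction energy of -29.1 kcal/mol between the separate, relaxed molecules of the two sides, in electronic energy at B3LYP/def2-SVP//B3LYP-D3(BJ)/def2-SVP in the gas phase. At B3LYP-D3(BJ)/def2-SVP, in electronic energy, the D3(BJ) dispersion term lowers the barrier, counted from the separated molecules, by 10.5 kcal/mol.

Another level with a dispersion term keeps the basis set of the geometry's level. Here the saddle point stands at a barrier of 9.0 kcal/mol above the separated molecules, in electronic energy at PBE0-D3(BJ)/def2-SVP//B3LYP-D3(BJ)/def2-SVP in the gas phase. The step has a reaction energy of -50.1 kcal/mol between the separate, relaxed molecules of the two sides, in electronic energy at PBE0-D3(BJ)/def2-SVP//B3LYP-D3(BJ)/def2-SVP in the gas phase. Going from B3LYP-D3(BJ)/def2-SVP to PBE0-D3(BJ)/def2-SVP//B3LYP-D3(BJ)/def2-SVP, in electronic energy in the gas phase, lowers the barrier, counted from the separated molecules, by 1.6 kcal/mol.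

Three levels with other basis sets remain, and two of them share one basis set. The first of these two assigns a barrier of 18.4 kcal/mol above the separated molecules, in electronic energy at M06-2X/def2-TZVP//B3LYP-D3(BJ)/def2-SVP in the gas phase. Its value for the step is a reaction energy of -39.0 kcal/mol between the separate, relaxed molecules of the two sides, in electronic energy at M06-2X/def2-TZVP//B3LYP-D3(BJ)/def2-SVP in the gas phase. Going from B3LYP-D3(BJ)/def2-SVP to M06-2X/def2-TZVP//B3LYP-D3(BJ)/def2-SVP, in electronic energy in the gas phase, raises the barrier, counted from the separated molecules, by 7.8 kcal/mol.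

The second gives a barrier of 19.5 kcal/mol above the separated molecules, in electronic energy at ωB97M-V/def2-TZVP//B3LYP-D3(BJ)/def2-SVP in the gas phase. For the step it has a reaction energy of -41.1 kcal/mol between the separate, relaxed molecules of the two sides, in electronic energy at ωB97M-V/def2-TZVP//B3LYP-D3(BJ)/def2-SVP in the gas phase. Going from B3LYP-D3(BJ)/def2-SVP to ωB97M-V/def2-TZVP//B3LYP-D3(BJ)/def2-SVP, in electronic energy in the gas phase, raises the barrier, counted from the separated molecules, by 8.9 kcal/mol.

The third level brings its own basis set and gives a barrier of 17.6 kcal/mol above the separated molecules, in electronic energy at ωB97X-D/6-311+G(d,p)//B3LYP-D3(BJ)/def2-SVP in the gas phase. The step stands at a reaction energy of -41.5 kcal/mol between the separate, relaxed molecules of the two sides, in electronic energy at ωB97X-D/6-311+G(d,p)//B3LYP-D3(BJ)/def2-SVP in the gas phase. Going from B3LYP-D3(BJ)/def2-SVP to ωB97X-D/6-311+G(d,p)//B3LYP-D3(BJ)/def2-SVP, in electronic energy in the gas phase, raises the barrier, counted from the separated molecules, by 7.0 kcal/mol.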